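In the diene `N#C[C:3]([CH:4]=[CH2:7])=[CH2:6]`, C3 carries the cyano group and is bonded to the methylene end C6. C4 carries a hydrogen and is bonded to the other methylene end, C7. In the thiocarbonyl compound `C[C:1](c1ccccc1)=[S:8]`, C1 carries a methyl group and a phenyl group, and a double bond joins it to S8. As drawn, the two molecules meet in `N#C[C:3]([CH:4]=[CH2:7])=[CH2:6].C[C:1](c1ccccc1)=[S:8]>>C[C@:1]1(c2ccccc2)[CH2:6][C:3](C#N)=[CH:4][CH2:7][S:8]1`.

As drawn, from left to right, this step is a hetero-Diels-Alder reaction of a diene with a thiocarbonyl compound.

Which bonds have to change? Two bonds form, C6-C1 and C7-S8. C1-S8 drops to a single bond, C6-C3 and C4-C7 each drop to a single bond, and C3-C4 rises to a double bond.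

Where was the path located? The saddle point and the minima on both sides were optimised at B3LYP-D3(BJ)/def2-SVP. At the saddle point the reacting atoms form a ring of six atoms, and the shape is endo, with the phenyl group as the reference group. Every other level named below is a single point on those geometries.

How high is the barrier, then, and how far does the number differ from level to level? Unless something else is named, an energy here is an electronic energy at B3LYP-D3(BJ)/def2-SVP in the gas phase and a barrier is counted from the separated molecules. For this step the calculation gives a 6.2 kcal/mol barrier in electronic energy above the separated molecules at B3LYP-D3(BJ)/def2-SVP in the gas phase.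

What do the single points give? Take the two levels that share one basis set. One of them gives a 20.6 kcal/mol barrier in electronic energy above the separated molecules at B3LYP/6-31G(d)//B3LYP-D3(BJ)/def2-SVP in the gas phase. The other gives a 6.7 kcal/mol barrier in electronic energy above the separated molecules at B3LYP-D3(BJ)/6-31G(d)//B3LYP-D3(BJ)/def2-SVP in the gas phase. Three levels share a second basis set. The first of these yields a 12.3 kcal/mol barrier in electronic energy above the separated molecules at M06-2X/def2-TZVP//B3LYP-D3(BJ)/def2-SVP in the gas phase. Next stands a 7.5 kcal/mol barrier in electronic energy above the separated molecules at PBE0-D3(BJ)/def2-TZVP//B3LYP-D3(BJ)/def2-SVP in the gas phase. The third yields a 14.8 kcal/mol barrier in electronic energy above the separated molecules at ωB97X-D/def2-TZVP//B3LYP-D3(BJ)/def2-SVP in the gas phase.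

What about the two ends of the path? The geometry's own level yields a reaction energy that comes to -37.0 kcal/mol in electronic energy between the separate, relaxed molecules of the two sides at B3LYP-D3(BJ)/def2-SVP in the gas phase. The pair on one basis set comes next, with a reaction energy that comes to -24.7 kcal/mol in electronic energy between the separate, relaxed molecules of the two sides at B3LYP/6-31G(d)//B3LYP-D3(BJ)/def2-SVP in the gas phase. Its partner has a reaction energy that comes to -36.2 kcal/mol in electronic energy between the separate, relaxed molecules of the two sides at B3LYP-D3(BJ)/6-31G(d)//B3LYP-D3(BJ)/def2-SVP in the gas phase. The trio on the second basis set opens with a reaction energy that comes to -38.0 kcal/mol in electronic energy between the separate, relaxed molecules of the two sides at M06-2X/def2-TZVP//B3LYP-D3(BJ)/def2-SVP in the gas phase. Then comes a reaction energy that comes to -42.6 kcal/mol in electronic energy between the separate, relaxed molecules of the two sides at PBE0-D3(BJ)/def2-TZVP//B3LYP-D3(BJ)/def2-SVP in the gas phase. The trio closes with a reaction energy that comes to -38.6 kcal/mol in electronic energy between the separate, relaxed molecules of the two sides at ωB97X-D/def2-TZVP//B3LYP-D3(BJ)/def2-SVP in the gas phase.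

One question remains: how far does each single-point barrier lie from the barrier of the geometry's own level? Taking the levels in the same order, from B3LYP-D3(BJ)/def2-SVP to B3LYP/6-31G(d)//B3LYP-D3(BJ)/def2-SVP the barrier, counted from the separated molecules, rises by 14.4 kcal/mol; both barriers are in electronic energy in the gas phase. For the second of the pair, from B3LYP-D3(BJ)/def2-SVP to B3LYP-D3(BJ)/6-31G(d)//B3LYP-D3(BJ)/def2-SVP the barrier, counted from the separated molecules, moves by 0.5 kcal/mol: the two values count as about the same; both barriers are in electronic energy in the gas phase. Turning to the trio, from B3LYP-D3(BJ)/def2-SVP to M06-2X/def2-TZVP//B3LYP-D3(BJ)/def2-SVP the barrier, counted from the separated molecules, rises by 6.1 kcal/mol; both barriers are in electronic energy in the gas phase. Next, from B3LYP-D3(BJ)/def2-SVP to PBE0-D3(BJ)/def2-TZVP//B3LYP-D3(BJ)/def2-SVP the barrier, counted from the separated molecules, rises by 1.3 kcal/mol; both barriers are in electronic energy in the gas phase. For the third of the trio, from B3LYP-D3(BJ)/def2-SVP to ωB97X-D/def2-TZVP//B3LYP-D3(BJ)/def2-SVP the barrier, counted from the separated molecules, rises by 8.6 kcal/mol; both barriers are in electronic energy in the gas phase.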